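In `O=[C:4]=[CH:3]Br.C1COC([CH:1]=[O:7])O1>>O=[C:4]1[C@H:3](Br)[C@@H:1](C2OCCO2)[O:7]1` the bonds to be made are C3-C1 and C4-O7, and the bonds to be reduced in order are C3-C4 and C1-O7. As drawn, from left to right, this step is a [2+2] cycloaddition of a ketene with a carbonyl compound to a beta-lactone. The ketene, `O=[C:4]=[CH:3]Br`, is a neutral molecule with two carbons in its chain. Its central carbon C4 carries two double bonds, one to the unlabelled oxygen and one to C3, and it bears no other substituent. C3 bears one hydrogen and one bromine atom. The carbonyl compound, `[O:7]=[CH:1]C1OCCO1`, is an aldehyde. Its carbonyl carbon C1 is double-bonded to O7 and bears one hydrogen. The remaining position on C1 is taken by a saturated five-membered ring of three carbons and two oxygens, attached through the ring carbon that stands between the two ring oxygens. No atom of that ring is among the labelled reacting atoms. C3-C1 forms between the bromine-bearing carbon of the ketene and the aldehyde carbon. C4-O7 forms between the central carbon of the ketene and the aldehyde oxygen. C3-C4 drops to a single bond, and C1-O7 drops to a single bond. What is new in `O=[C:4]1[O:7][C@H:1](C2OCCO2)[C@H:3]1Br` is a four-membered ring of C1, C3, C4 and O7, in which C4 bears the carbonyl oxygen, C3 bears bromine and hydrogen, and C1 bears hydrogen and the five-membered ring. C3 and C1 are now stereocentres, each drawn with a defined configuration. Both barriers are electronic energies in the gas phase, counted from the separated molecules, on geometries from B3LYP-D3(BJ)/def2-SVP. This step's barrier is 11.3 kcal/mol at B3LYP-D3(BJ)/def2-SVP and 14.1 kcal/mol at B3LYP-D3(BJ)/def2-TZVP: it moves by +2.8 kcal/mol. In its class, 357 steps computed alike, the same change comes to +3.0 kcal/mol in the median and to between +2.2 kcal/mol and +4.1 kcal/mol in eight of ten: this step lies inside that span. In eight of ten or more of these steps the class's median, added to the barrier at B3LYP-D3(BJ)/def2-SVP, gave the barrier at B3LYP-D3(BJ)/def2-TZVP to within 1.1 kcal/mol: on a next step of the class computed alike allow for that much. For this step too the sum came within the allowance: 14.3 kcal/mol, 0.2 kcal/mol from its barrier at B3LYP-D3(BJ)/def2-TZVP.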